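The forecaster thought first of cost: a delocalised five-membered ring would have to be given up in order to make a three-membered one. The reactant `C[c:2]1[n:6][c:9](N)[c:4](O)[n:7]1C` is a ring of five atoms in which C2, the carbon with the methyl group, stands between the two ring nitrogens N6 and N7. N7 bears a methyl group of its own, C4 bears the hydroxyl group, and C9 bears the amino group. In the product `C/[N:7]=[C:4](\O)[C:9]1(N)[N:6]=[C:2]1C` the atoms C2, N6 and C9 make up a ring of three, and C4 and N7 hang from C9 as an open arm. Two bonds are exchanged on the way: N7-C2 breaks and C9-C2 forms. In the drawn product C2-N6 is a double bond inside the small ring, and N7-C4 is a double bond in the arm.

The forecaster reasoned that the delocalisation of the ring would be lost in the same motion that builds a three-membered ring with a double bond inside it. It reasoned that the hydroxyl group, the amino group and the methyl group on C2 could soften the departure of C2 from N7, but that this help should weigh little against the two costs. A barrier above that of ordinary sigmatropic shifts was therefore expected, and the step was expected to cost energy overall. From that last point the forecaster inferred that the transition state should look like the product. The new bond of C2 to C9 was expected to be fairly well made there, and the old bond to N7 should be stretched past bonding, with C2 bridging the two atoms.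

The geometry comes before the energy. At the saddle point the reacting atoms form a ring of four atoms, with C2 held between its old and its new partner. For the forming bond the optimised structure has C9-C2 at 1.98 Å at the transition state, to be set beside C9-C2 at 1.45 Å at the product end of the path. The blind forecast of 1.85 Å for C9-C2 at the transition state came out 0.13 Å too short, which counts as a hit. The breaking bond starts as N7-C2 at 1.39 Å at the reactant end of the path, and the saddle point shows N7-C2 at 2.28 Å at the transition state. On this second distance, the forecast of 2.00 Å for N7-C2 came out 0.28 Å too short.

How far has each bond come in terms of electrons? Throughout, bond orders are Wiberg bond orders in the IAO basis and charges are IAO charges, at B3LYP-D3(BJ)/def2-SVP. The analysis finds C9-C2 with a bond order of 0.35 at the transition state and N7-C2 with a bond order of 0.23. Counted as progress, N7-C2 has covered 82% of the way to its product bond order, whereas C9-C2 has covered 33% of the way to its product bond order. Along the path N7-C2 changes before C9-C2, and the path runs in one stage. The bonds that only change their order stand at the same point as C2-N6 with a bond order of 2.05 at the transition state and N7-C4 with a bond order of 1.50. The charge on the nitrogen that is left goes from -0.11 e on N7 at the reactant end of the path to -0.41 e on N7 at the transition state. For the two exchanged bonds, on average the two forming and breaking bonds stand at 58% of their change in bond order. As to where this places the saddle point on the path, the blind forecast that the transition state would be late does not hold: the saddle point is central.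

There remains the height of the climb. For the energies, the level is ωB97M-V/def2-TZVP//B3LYP-D3(BJ)/def2-SVP in the gas phase and the energies are given in electronic energy, unless something else is named; a barrier is counted from the minimum at the reactant end of the path. The product minimum lies at a reaction energy in electronic energy between the minima at the two ends of the path at ωB97M-V/def2-TZVP//B3LYP-D3(BJ)/def2-SVP in the gas phase that comes to 40.6 kcal/mol. The calculation gives for the step a barrier in electronic energy above the minimum at the reactant end of the path at ωB97M-V/def2-TZVP//B3LYP-D3(BJ)/def2-SVP in the gas phase that comes to 93.1 kcal/mol. Against this number, the blind forecast of 65.0 kcal/mol for the barrier in electronic energy above the minimum at the reactant end of the path at ωB97M-V/def2-TZVP//B3LYP-D3(BJ)/def2-SVP in the gas phase came out 28.1 kcal/mol too low.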